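`[CH2:5]=[S+:3][O-:6].FC(F)(F)[C:2]#[CH:8]>>FC(F)(F)[C:2]1=[CH:8][CH2:5][S:3][O:6]1`

`[CH2:5]=[S+:3][O-:6].FC(F)(F)c1ccc([C:2]#[CH:8])cc1>>FC(F)(F)c1ccc([C:2]2=[CH:8][CH2:5][S:3][O:6]2)cc1`

The two reactions drawn here belong to one class: read from left to right, each is a 1,3-dipolar cycloaddition of a sulfine (a thiocarbonyl oxide) to an alkyne.

Same in both: the sulfine. Its methylene carbon C5 is double-bonded to S3, S3 carries the positive formal charge, and O6, single-bonded to S3, carries the negative one. The alkyne also has the same reacting core in both reactions: a triple bond between C8, the terminal carbon with its hydrogen, and C2, the carbon with the substituent.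

For the trifluoromethyl member and the 4-(trifluoromethyl)phenyl member alike, two bonds form: C5-C8 and O6-C2. No bond breaks as drawn. C5-S3 drops to a single bond, and C8-C2 goes from triple to double. S3-O6 is drawn single on both sides, and S3 and O6 end up with no formal charge.

The changed group sits directly on C2, an atom that gains a bond. In the trifluoromethyl member, C2 carries the trifluoromethyl group itself. In the 4-(trifluoromethyl)phenyl member, C2 carries a benzene ring through one ring carbon, and the trifluoromethyl group stands para to that carbon, on the far side of the ring from the reacting atoms.

Each product has a five-membered ring, running O6, C2, C8, C5, S3 and back to O6. C2 and C8 share the ring's double bond, C5 is a methylene carbon between C8 and S3, and the substituent stays on C2, next to O6.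

The two barriers have the same kind of zero: the separated molecules; all barriers here are electronic energies in the gas phase; a gap is called only where it is larger than 1.0 kcal/mol; the energies at both levels rest on the geometries optimised at B3LYP-D3(BJ)/def2-SVP.

At B3LYP-D3(BJ)/def2-SVP one finds a barrier of 10.3 kcal/mol for the trifluoromethyl member and of 9.7 kcal/mol for the 4-(trifluoromethyl)phenyl member; the gap, 0.6 kcal/mol, is too close to call.

For the trifluoromethyl member the barrier at B3LYP-D3(BJ)/def2-TZVP is 17.5 kcal/mol, for the 4-(trifluoromethyl)phenyl member it is 15.1 kcal/mol; the 4-(trifluoromethyl)phenyl member's is the lower by 2.4 kcal/mol.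

The barriers move by +7.2 kcal/mol for the trifluoromethyl member and by +5.4 kcal/mol for the 4-(trifluoromethyl)phenyl member between B3LYP-D3(BJ)/def2-SVP and B3LYP-D3(BJ)/def2-TZVP: the gap (the 4-(trifluoromethyl)phenyl member's barrier less the trifluoromethyl member's) goes from -0.6 kcal/mol to -2.4 kcal/mol and so moves by 1.8 kcal/mol.

Across 562 counted pairs of 457 reactions in this class, barriers move by 8.1 kcal/mol in the median, gaps by 0.6 kcal/mol, each taken without its sign; in eight of ten pairs the gap moves by 1.0 kcal/mol at most; 276 of the pairs have a gap that is called at B3LYP-D3(BJ)/def2-SVP: at B3LYP-D3(BJ)/def2-TZVP the order is kept in 217 of these, turned round in none and too close to call in 59; the count takes in this pair too.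

Turning to a further pair of the class, the estimate of the gap at B3LYP-D3(BJ)/def2-TZVP is the gap at B3LYP-D3(BJ)/def2-SVP, to within 1.0 kcal/mol in eight cases of ten; a single barrier is another matter: its median move, 8.1 kcal/mol, is at least twice the gap's, 0.6 kcal/mol; none of these numbers says how accurate either level is.

With 1.8 kcal/mol, the move of this pair's gap lies beyond the allowance of 1.0 kcal/mol; too close to call at B3LYP-D3(BJ)/def2-SVP, the pair's order is called at B3LYP-D3(BJ)/def2-TZVP: the 4-(trifluoromethyl)phenyl member has the lower barrier.

How often such an estimate holds was counted on some computed cases of the class; for further cases it may hold less often.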